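The structure is shown here: `COc1ccc(Nc2nc3cc[cH:2][c:3](-[c:10]4[c:6]([F:7])ccc[c:9]4[O:1]C)[c:8]3[o:4]2)cc1`. The drawing opens at a methoxy group on a benzene ring. Opposite that group, an amine nitrogen links the ring to the oxazole carbon bonded to O4, and this five-membered ring is fused to a further benzene ring. At C3 the fused ring carries another benzene ring, and the bond C10-C3 between them is the moving part. The step is a turn about the bond linking two aromatic rings, by way of the flat form. Of the four atoms beside the axis, C6 bears a fluorine, C9 bears a methoxy group, C8 belongs to a fused ring and C2 bears a hydrogen.

The forecaster judged the contacts around this bond to be fairly soft, with fluorine compact and the methoxy group able to turn its methyl away and press only O1 inward. O4, tied back in the five-membered ring, seemed splayed away from the bond and less intrusive than an ordinary neighbour. The forecaster therefore placed the rings well twisted at the start, short of perpendicular, with some conjugation surviving. In the flat form, fluorine was pictured against H2 in a tight but tolerable contact, while O1 facing O4 brought lone-pair-rich atoms together and carried both steric and electrostatic repulsion. The bond C3-C10 was thought to stretch, the angles to splay outward and the rings to bend, with the conjugation regained at planarity repaying only a little. This arrangement looked cheaper than a biaryl beset by methyl groups, yet dearer than a simple doubly substituted case, and the forecaster committed to a barrier on that basis.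

The calculation then follows the turn. The origin of energies and structures is the neural network potential OrbMol v2. The twist of one ring against the other moves from about 60° through 0° at the top of the barrier to about 60°. At the top of the barrier C6 faces C2 and C9 faces C8. Where C6 passes C2, F7···H2 closes to 1.86 Å at the top of the barrier. Where C9 passes C8, O1···O4 closes to 2.40 Å at the top of the barrier. At the top of the barrier the dihedral angle C6-C10-C3-C8 comes to 180°. The potential was fitted to ωB97M-V/def2-TZVPD. In the starting form C10-C3 is 1.48 Å, at the top of the barrier 1.52 Å, in the final form 1.48 Å. In the starting form the angle C10-C3-C2 is 123°, at the top of the barrier 119°, in the final form 123°. The zero is the starting form, with gas-phase electronic energy, if nothing else is said. The path crosses a saddle point 16.4 kcal/mol above the start in electronic energy and carries a barrier of 16.8 kcal/mol in free energy at 298 K, Grimme's treatment of low modes. One starting conformer underlies the barrier. The end minus the start is 0.1 kcal/mol in electronic energy, too little to call one the lower. The free energy of the step at 298 K comes to 0.0 kcal/mol. The passage with C6 facing C8 was not computed. The guess of 60° for the twist at the start met the computed value. The guess of 12.0 kcal/mol for the barrier in electronic energy lay 4.4 kcal/mol too low.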